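On seeing `C(/C=C\[C@@H](C#CC#C[C@H](O)[CH:6]=[CH2:3])O)CCC=C.[N+:5](#[C:1]c1ccc(cc1)F)[O-:7]>>C(C#C[C@H](/C=C\CCCC=C)O)#C[C@H](O)[C@H:6]1[CH2:3][C:1](c2ccc(cc2)F)=[N:5][O:7]1`, the forecaster thought first of the near-linear carbon-nitrogen-oxygen unit and of what it should gain by bending into a stable ring. The forecaster had the drawings, the changing bonds, the method and what was asked, but no number.

The reaction is a cycloaddition of a nitrile oxide to a terminal alkene.

Which atoms are involved? The alkene carbons C6 and C3 belong to the substrate, and C1, N5 and O7 belong to the fluorophenyl nitrile oxide. The new bonds are C3-C1 and C6-O7. The product holds a five-membered ring.

How high should the barrier be? The forecaster reasoned that the dipole would be reactive. It also argued that the alkene was unactivated and that the dipole would have to bend at the transition state, so a real distortion cost should remain. The forecaster judged that a contact between the hydroxyl group and O7 could help the transition state, but it thought that the partners before reaction would benefit at least as much. The forecaster concluded that this contact would raise the barrier as counted.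

What should the two forming bonds look like at the transition state? The forecaster reasoned that carbon-carbon bonding would be in front, because C3 was an unhindered terminal carbon and C1 was the main site of overlap with the alkene. The forecaster expected C6-O7 to be noticeably longer than C3-C1, because C6 carried a substituent and oxygen was thought to form its bond later.

How high does the barrier come out? OrbMol v2 (a neural network potential) gave the geometries and energies. The potential stands in for ωB97M-V/def2-TZVPD. A small network taught on like steps at the potential's target DFT level corrected both geometries and energies. Values are gas-phase electronic energy, counted from the complex of both partners. The computation gives a barrier that comes to 18.6 kcal/mol. The blind forecast of 13.0 kcal/mol for the barrier lies 5.6 kcal/mol under the calculated value. The ring closure carries a -43.1 kcal/mol reaction energy from start to end of the path. One arrangement and conformer of the partners was followed, and a lower one may exist.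

What do the bonds look like at the saddle point? GFN2-xTB yielded both the charges and the Wiberg bond orders. The two forming bonds appear as C3-C1 with a bond order of 0.28 at the transition state and C6-O7 with a bond order of 0.19. The bonds within the partners appear as C6-C3 with a bond order of 1.68, C1-N5 with a bond order of 2.06 and N5-O7 with a bond order of 1.36. As for the partners as a whole, the substrate has given up electron density at the transition state, and the fluorophenyl nitrile oxide has taken up electron density at the saddle point.

How far apart do the reacting atoms stand? The product has C3-C1 at 1.51 Å in the path's last minimum, and the optimised saddle point has C3-C1 at 2.16 Å in the transition structure. The forecast of 2.25 Å for C3-C1 is 0.09 Å longer than the calculated value.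

On the oxygen side, the product has a C6-O7 length of 1.44 Å in the path's last minimum, and the saddle point has C6-O7 measuring 2.28 Å in the transition state. The forecast of 2.40 Å for C6-O7 is 0.12 Å longer than the calculated value. A hydrogen bond that is not drawn joins a hydroxyl hydrogen to O7 at all three points.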